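Aryl groups stand at both ends of the reacting chain in `Cc1ccc(/[N:2]=[CH:9]/[O:8][c:3]2ccccc2)cc1>>Cc1ccc([N:2]([CH:9]=[O:8])[c:3]2ccccc2)cc1`. The step drawn here, read from left to right, is a Chapman rearrangement. In the reactant, `Cc1ccc(/[N:2]=[CH:9]/[O:8][c:3]2ccccc2)cc1`, the chain runs from N2 through C9 and O8 to C3. N2 carries a para-tolyl ring, a benzene ring with a methyl group at the position opposite N2, and a double bond joins N2 to C9. C9 carries one hydrogen and no carbon substituent, and a single bond links it to O8. O8 is the oxygen of a phenoxy group, and C3 is the ring carbon that holds it. Both ring neighbours of C3 bear hydrogen, as do the ring neighbours of the carbon that holds N2, and the methyl group is the sole substituent on either ring beyond the chain itself. Nothing in the reactant carries a formal charge. One molecule stands on each side of the arrow, with the same atoms on both sides, so the two structures are isomers.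

Four bonds change among these four atoms: C3-O8 breaks, C3-N2 forms, O8-C9 rises to a double bond, and C9-N2 drops to a single bond. The methyl group, the bond from N2 to the tolyl ring and the carbon-hydrogen bonds of both rings stand unchanged on both sides of the arrow. The drawn structures give the two ends of the step and leave open the sequence of these four changes. The product, `Cc1ccc([N:2]([CH:9]=[O:8])[c:3]2ccccc2)cc1`, is a formamide: N2 now bears three carbons, those of the tolyl ring, the phenyl ring and the formyl group, and O8 is the carbonyl oxygen on C9.

Counted from the reactant at its lowest located minimum; in this class one molecule passes through the saddle point; all at B3LYP-D3(BJ)/def2-SVP in the gas phase, the geometries and harmonic frequencies too. Vibrations keep half a quantum each even at absolute zero: the zero-point energy; its change on the way to the saddle point goes into the barrier. In electronic energy 44.5 kcal/mol, with zero-point energy 42.7 kcal/mol: this reaction's correction comes to -1.8 kcal/mol. Four in five of 127 counted reactions of the class show a correction from -1.9 kcal/mol to -1.4 kcal/mol, median -1.7 kcal/mol. What to try on a further reaction of the class: take off 1.7 kcal/mol, allow a margin of 0.3 kcal/mol; at least four cases in five stayed inside that. Here: 44.5 kcal/mol less 1.7 kcal/mol leaves 42.8 kcal/mol, against 42.7 kcal/mol computed: 0.1 kcal/mol apart, inside the margin.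

How often such an estimate holds was counted on some computed cases of the class; for further cases it may hold less often.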